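We start at the board with the two partners, `C#[N+][CH2-]` and the alkyne `[CH:6]#[C:2]c1ccc(Br)cc1`. The 4-bromophenyl group sits directly on C2, one of the two alkyne carbons, and C6 carries a hydrogen. In the other alkyne, `[CH:6]#[C:2]C(OC)OC`, the dimethoxymethyl group stands on that same C2, and the rest of the system stays as it was. Let us write the step out with its labels: `[CH:3]#[N+:1][CH2-:7].Brc1ccc([C:2]#[CH:6])cc1>>Brc1ccc([C:2]2=[CH:6][CH:3]=[N:1][CH2:7]2)cc1`. We see that C3-C6 forms and C7-C2 forms. The varied group stands on an atom that gains a bond, with C6 right next to it. The drawn product, `Brc1ccc(C2=CC=NC2)cc1`, carries a five-membered ring.

Before any number, let us hear how a forecaster reasoned from these drawings. The forecaster expected the aryl ring to lower the empty orbital of the alkyne through conjugation with the triple bond. It expected the bromine to help through its inductive pull. The forecaster argued that the dimethoxymethyl group would offer no conjugation with the triple bond. It reasoned that the two methoxy arms beside C2 would resist the forming C7-C2 bond. The forecaster expected the 4-bromophenyl member to have the lower barrier, and it guessed a figure for the gap between the two.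

What follows is electronic energy at ωB97M-V/def2-TZVP on geometries from B3LYP-D3(BJ)/def2-SVP in the gas phase wherever nothing else is named, with each barrier counted from the separated molecules. Taking the two barriers, the blind forecast that the 4-bromophenyl member would have the lower barrier does not hold: the barrier in electronic energy above the separated molecules at ωB97M-V/def2-TZVP//B3LYP-D3(BJ)/def2-SVP in the gas phase for the dimethoxymethyl member, 6.3 kcal/mol, is lower than that for the 4-bromophenyl member, 8.5 kcal/mol. In the calculation, the barrier in electronic energy above the separated molecules at ωB97M-V/def2-TZVP//B3LYP-D3(BJ)/def2-SVP in the gas phase of the 4-bromophenyl member lies 2.2 kcal/mol above that of the dimethoxymethyl member. The blind forecast of 2.0 kcal/mol for the gap by which the 4-bromophenyl member would lie below the other, both barriers taken in electronic energy above the separated molecules at ωB97M-V/def2-TZVP//B3LYP-D3(BJ)/def2-SVP in the gas phase, came out 4.2 kcal/mol too large.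

Now we walk to each transition state and take the forming bonds one at a time. The group stands on C2. The bond to ask about next is C7-C2. In the optimised structures, C7-C2 at the transition state of the dimethoxymethyl member, 2.46 Å, is shorter than that bond at the transition state of the 4-bromophenyl member, 2.58 Å. Then we look at C3-C6, on the alkyne carbon bearing hydrogen, where C3-C6 at the transition state of the dimethoxymethyl member, 2.46 Å, is longer than that bond at the transition state of the 4-bromophenyl member, 2.32 Å. Reading the two forming bonds against each other, C3-C6 at the transition state of the 4-bromophenyl member, 2.32 Å, is shorter than C7-C2, 2.58 Å, while C3-C6 at the transition state of the dimethoxymethyl member, 2.46 Å, and C7-C2, 2.46 Å, are about the same.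

The bond orders are of Wiberg's kind, in the IAO basis, at B3LYP-D3(BJ)/def2-SVP. How far has each bond come on that measure? C3-C6 and C7-C2 are about equally far along at the transition state of the dimethoxymethyl member. The two members are about the same in the share of its change in bond order that C3-C6 has made and the share of its change in bond order that C7-C2 has made, all at the transition state. Along the whole path, the transition state is early in both members. Where does the step end? The reaction energy in electronic energy between the separate, relaxed molecules of the two sides at ωB97M-V/def2-TZVP//B3LYP-D3(BJ)/def2-SVP in the gas phase for the dimethoxymethyl member, -98.6 kcal/mol, is lower than that for the 4-bromophenyl member, -95.8 kcal/mol.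

And the C7-C2 distance at the transition state, does it go along with the barrier in this pair?

In this pair the lower barrier in electronic energy above the separated molecules at ωB97M-V/def2-TZVP//B3LYP-D3(BJ)/def2-SVP in the gas phase goes with the shorter C7-C2 distance at the transition state.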